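Start with the two azides as drawn: the vinyl one is `C=CN=[N+]=[N-]` and the methoxymethyl one is `COCN=[N+]=[N-]`. Each meets the same alkyne, `C[C:1]#[C:4]c1ccco1`, which carries a methyl group on C1 and a furan ring on C4. The vinyl reaction is drawn as `C=C[N:7]=[N+:3]=[N-:5].C[C:1]#[C:4]c1ccco1>>C=C[n:7]1[n:3][n:5][c:4](-c2ccco2)[c:1]1C`. N7-C1 forms and N5-C4 forms, and a triazole ring closes. The one change between the two reactions is the group on N7, an atom that gains a bond. In the vinyl azide, a carbon of the double bond stands on N7. In the methoxymethyl azide, a saturated carbon stands on N7, and the oxygen is attached to that carbon.

The forecaster reasoned that the alkyne would feed electrons into the empty orbital of the azide. A methoxymethyl group was thought to pull only mildly on N7 through its saturated carbon. The vinyl group should conjugate directly with N7 and should bring the accepting orbital of the azide down in energy. The forecaster argued that this effect would outweigh the cost of bending the conjugated azide toward the ring. The forecaster concluded that the vinyl member would have the lower barrier.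

The setting, unless another is named: electronic energy, ωB97M-V/def2-TZVP//B3LYP-D3(BJ)/def2-SVP, the gas phase, with a barrier measured from the separated molecules. The blind forecast that the vinyl member would have the lower barrier does not hold: the barrier in electronic energy above the separated molecules at ωB97M-V/def2-TZVP//B3LYP-D3(BJ)/def2-SVP in the gas phase for the methoxymethyl member, 19.1 kcal/mol, is lower than that for the vinyl member, 20.4 kcal/mol. On the size of the gap, the blind forecast of 1.5 kcal/mol for the gap by which the vinyl member would lie below the other, both barriers taken in electronic energy above the separated molecules at ωB97M-V/def2-TZVP//B3LYP-D3(BJ)/def2-SVP in the gas phase, came out 2.8 kcal/mol too large. Going from the vinyl member to the methoxymethyl member in the calculation, the barrier in electronic energy above the separated molecules at ωB97M-V/def2-TZVP//B3LYP-D3(BJ)/def2-SVP in the gas phase of the methoxymethyl member lies 1.3 kcal/mol below that of the vinyl member.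

Now for the transition states themselves. Bond orders are Wiberg bond orders in the IAO basis and charges are IAO charges, at B3LYP-D3(BJ)/def2-SVP. The group stands on N7. The bond to ask about next is N7-C1, and then N5-C4 at the other end of the azide. N7-C1 at the transition state of the vinyl member, 2.24 Å, is longer than N5-C4, 2.19 Å. On the methoxymethyl side, N7-C1 at the transition state of the methoxymethyl member, 2.21 Å, and N5-C4, 2.21 Å, are about the same. Set side by side, the two members are about the same in the N7-C1 distance, the N5-C4 distance, the charge on N5 and the charge on C4, all at the transition state. In terms of bond progress, N5-C4 and N7-C1 are about equally far along at the transition state of the vinyl member. The methoxymethyl azide gives this reading: N5-C4 and N7-C1 are about equally far along at the transition state of the methoxymethyl member. On the position along the path, the transition state is early in both members.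

What differs sits at the atom that carries the group, where the charge on N7 at the transition state of the methoxymethyl member, -0.24 e, is more negative than that at the transition state of the vinyl member, -0.18 e. On the alkyne side, the calculation has C1 with a charge of 0.02 e at the transition state of the vinyl member and C1 with a charge of 0.00 e at the transition state of the methoxymethyl member.

At the end of the step, with the triazole made, the reaction energy in electronic energy between the separate, relaxed molecules of the two sides at ωB97M-V/def2-TZVP//B3LYP-D3(BJ)/def2-SVP in the gas phase for the vinyl member, -72.0 kcal/mol, is higher than that for the methoxymethyl member, -75.3 kcal/mol. Finally, the barrier in electronic energy above the separated molecules at B3LYP-D3(BJ)/def2-SVP in the gas phase for the vinyl member, 14.3 kcal/mol, and that for the methoxymethyl member, 13.6 kcal/mol, are about the same.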